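A: Take `CO[C@@H:3]1[CH:1]=[CH:5][C@@H:2]1c1ccccc1>>CO/[CH:3]=[CH:1]/[CH:5]=[CH:2]\c1ccccc1`. One bond has to break, C3-C2, and no new pair of atoms is joined.

B: What happens to the other ring bonds?

A: C3-C1 rises to a double bond, and C5-C2 rises to a double bond. C1-C5 drops to a single bond. In the reactant the four ring atoms are C3, C1, C5 and C2: C3 carries the methoxy group, C2 carries the phenyl group, and C1 and C5 share the ring's double bond. In the product those same four carbons form an open chain with the methoxy group at one end and the phenyl group at the other.

B: How do we class the step?

A: The step drawn here, read from left to right, is an electrocyclic ring opening of a cyclobutene.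

B: Where do the structures come from?

A: The saddle point and the minima on both sides were optimised at B3LYP-D3(BJ)/def2-SVP. Then B3LYP/def2-SVP and PBE0-D3(BJ)/def2-SVP are single points on those geometries.

B: That leaves three open questions. How high is the barrier at the geometry's own level? What do the two single points give for this saddle point? And what separates reactant from product at each level?

A: Let me fix the setting. The setting, unless another is named: electronic energy, B3LYP-D3(BJ)/def2-SVP, the gas phase, with a barrier measured from the reactant at its lowest located minimum.

B: The barrier at the geometry's own level?

A: The calculation gives a barrier that comes to 23.5 kcal/mol in electronic energy above the reactant at its lowest located minimum at B3LYP-D3(BJ)/def2-SVP in the gas phase.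

B: And the first single point?

A: Here we have a barrier that comes to 24.7 kcal/mol in electronic energy above the reactant at its lowest located minimum at B3LYP/def2-SVP//B3LYP-D3(BJ)/def2-SVP in the gas phase.

B: The second?

A: That one yields a barrier that comes to 26.4 kcal/mol in electronic energy above the reactant at its lowest located minimum at PBE0-D3(BJ)/def2-SVP//B3LYP-D3(BJ)/def2-SVP in the gas phase.

B: Now the reaction energies, in the same order.

A: For the opening of the ring, the geometry's own level yields a reaction energy that comes to -18.6 kcal/mol in electronic energy between the reactant and the product, each at its lowest located minimum at B3LYP-D3(BJ)/def2-SVP in the gas phase. The first single point brings a reaction energy that comes to -20.6 kcal/mol in electronic energy between the reactant and the product, each at its lowest located minimum at B3LYP/def2-SVP//B3LYP-D3(BJ)/def2-SVP in the gas phase. The second brings a reaction energy that comes to -13.4 kcal/mol in electronic energy between the reactant and the product, each at its lowest located minimum at PBE0-D3(BJ)/def2-SVP//B3LYP-D3(BJ)/def2-SVP in the gas phase.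

B: Back to the barrier. What does the dispersion term do to it?

A: At B3LYP-D3(BJ)/def2-SVP, in electronic energy, the D3(BJ) dispersion term lowers the barrier, counted from the reactant at its lowest located minimum, by 1.2 kcal/mol.

B: And the remaining single point, set against the geometry's own level?

A: Going from B3LYP-D3(BJ)/def2-SVP to PBE0-D3(BJ)/def2-SVP//B3LYP-D3(BJ)/def2-SVP, in electronic energy in the gas phase, raises the barrier, counted from the reactant at its lowest located minimum, by 2.9 kcal/mol.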